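I start at the reactant end, with `[S:3]=[C:2]([O:8][c:7]1ccccc1)c1cccc(Cl)c1`, and I read only what is drawn. C2 carries the chlorophenyl ring. C2 is double-bonded to S3 and single-bonded to O8. O8 carries the phenyl ring through its ring carbon C7. S3 has one neighbour, C2. O8 has two neighbours, C2 and C7. I take these as fixed before any number.

Now I write the whole change out: `Clc1cccc([C:2](=[S:3])[O:8][c:7]2ccccc2)c1>>Clc1cccc([C:2]([S:3][c:7]2ccccc2)=[O:8])c1`. The step drawn here, read from left to right, is a 1,3 shift of an aryl group from oxygen to sulfur in O-aryl thiono compounds.

I go through the right side atom by atom. The atoms on the two sides are the same; only the connections differ. S3 now has two neighbours, C2 and C7. O8 has one, C2. So C7 has changed partner. C7-S3 is the new bond. C7-O8 breaks. O8-C2 rises to a double bond. C2-S3 drops to a single bond. C2 keeps its three neighbours, and the chlorophenyl ring stands on it on both sides.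

That settles the drawing. From here on I need the calculation, and I need my terms fixed. The setting, unless another is named: electronic energy, B3LYP-D3(BJ)/def2-SVP, the gas phase, with a barrier measured from the minimum at the reactant end of the path. Also, the charges are IAO charges and the bond orders are of Wiberg's kind, in the IAO basis. I want to know where the transition state stands and how high it is. The path has a single stage.

I keep my eye on C7, the atom that changes partner, and on its two partners, O8 and S3. Where does the transition state lie? The transition state is reached at 49% of the stretch of the path in which the bonds change. C7 is the atom to look at, and at 49% of the stretch of the path in which the bonds change, the electronic energy at B3LYP-D3(BJ)/def2-SVP in the gas phase is 42.2 kcal/mol above the minimum at the reactant end of the path, with C7-S3 at 2.29 Å (bond order 0.53), C7-O8 at 1.88 Å (0.42).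

How high is that climb? The calculation gives a barrier of 42.2 kcal/mol at B3LYP-D3(BJ)/def2-SVP in the gas phase, in electronic energy, above the minimum at the reactant end of the path. Beside it stands a barrier of 43.6 kcal/mol at ωB97M-V/def2-TZVP//B3LYP-D3(BJ)/def2-SVP in the gas phase, in electronic energy, above the minimum at the reactant end of the path.

How far have the bond changes come at that saddle point? Judged by how far the bond changes have come at the transition state, 54% on average (under 40% early, over 60% late), the transition state is central; the per cent of the stretch says where it lies on the way, which is another measure.

I return to C7, S3 and O8 once more, and at 76% of the stretch of the path in which the bonds change, the electronic energy at B3LYP-D3(BJ)/def2-SVP in the gas phase is 30.5 kcal/mol above the minimum at the reactant end of the path, with C7-S3 at 2.12 Å (bond order 0.85), C7-O8 at 2.12 Å (0.11).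

The point at 76% of that stretch is not the path's end: its energy stands 39.6 kcal/mol above the minimum at the product end of the path. The step as drawn has a -9.1 kcal/mol reaction energy at B3LYP-D3(BJ)/def2-SVP in the gas phase, in electronic energy, between the minima at the two ends of the path.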